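`C[C:1]#[N+:7][CH2-:2].C/[CH:6]=[CH:5]\OC(F)(F)F`

Start with C1-C6 and C2-C5, the two bonds to be made in this reaction: `C[C:1]#[N+:7][CH2-:2].C/[CH:6]=[CH:5]\OC(F)(F)F>>C[C:1]1=[N:7][CH2:2][C@H:5](OC(F)(F)F)[C@@H:6]1C`. As drawn, from left to right, this step is a 1,3-dipolar cycloaddition of a nitrile ylide to an alkene. What is the nitrile ylide here? It is a chain of three heavy atoms, C1, N7 and C2, with a methyl group on C1. As drawn, C1 is triply bonded to N7, N7 bears the positive formal charge, and C2 is a methylene end with the negative one. And the alkene? Its double bond joins C6 and C5. C6 carries a methyl group and one hydrogen, C5 carries one hydrogen and the oxygen of a trifluoromethoxy group, and you find that methyl group and that oxygen cis across the double bond. Which atoms meet? You join C1, the methyl-bearing end of the nitrile ylide, to C6, the methyl-bearing end of the alkene, and the methylene end C2 to C5, the carbon with the oxygen. C6-C5 drops to a single bond. N7 is neutral in the product and doubly bonded to C1. The product is a five-membered ring of C1, N7, C2, C5 and C6, with C5 and C6 drawn as stereocentres. As its zero a barrier has the separated molecules; every barrier here is an electronic energy at B3LYP-D3(BJ)/def2-SVP; no structure was relaxed in a solvent model: each such model acts on the gas-phase geometries as they are. For this step the calculation gives a barrier of 4.9 kcal/mol in the gas phase and of 5.7 kcal/mol in a conductor-like polarizable continuum model of toluene, and the shift is +0.8 kcal/mol. In the class as counted, 166 steps, the same change of medium shifts the barrier by +1.0 kcal/mol in the median, and by +0.5 kcal/mol to +1.5 kcal/mol in eight of ten; this step is one of the counted; it lies within that span. When a further step of the class is taken up, the class's rule gives that step's barrier in the conductor-like model of toluene as the one in the gas phase plus 1.0 kcal/mol, plus or minus 0.5 kcal/mol (so far does the span reach from its median); the margin speaks of the shift alone and leaves open whether the continuum model is right. Taking this step as the case, 4.9 kcal/mol plus 1.0 kcal/mol is 5.9 kcal/mol, beside 5.7 kcal/mol computed in the conductor-like model of toluene; the two lie 0.2 kcal/mol apart, inside the margin; had nothing been added, 0.8 kcal/mol would lie between the two.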